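`CCOc1ccc(-[c:9]2[n:6][s:2][c:1](=O)[o:4]2)cc1>>CCOc1ccc([C:9]#[N+:6][S-:2])cc1.O=[C:1]=[O:4]` is the ethoxy member and `O=[c:1]1[o:4][c:9](-c2ccc(Oc3ccccc3)cc2)[n:6][s:2]1>>O=[C:1]=[O:4].c1ccc(Oc2ccc([C:9]#[N+:6][S-:2])cc2)cc1` the phenoxy member. The two reactions shown share their class: either one, taken from left to right as drawn, is a loss of carbon dioxide from a 1,3,4-oxathiazol-2-one to a nitrile sulfide.

The single change between the two structures is one group: an ethoxy group in the ethoxy member, a phenoxy group in the phenoxy member. On the left-hand side of each reaction stands one molecule, a five-membered ring of C1, O4, C9, N6 and S2, with an exocyclic oxygen double-bonded to C1 and a benzene ring on C9. On the right-hand side stand two molecules: carbon dioxide, which holds C1, O4 and the exocyclic oxygen, and a nitrile sulfide, an open chain of C9, N6 and S2 with the benzene ring on C9. The same bonds change in both reactions. C9-O4 breaks and S2-C1 breaks, so the ring is gone. C1-O4 rises to a double bond. C9-N6, a ring bond on the left-hand side, is a triple bond on the right-hand side. There N6 bears a formal positive charge and S2 a formal negative charge, and the left-hand side has no formal charges. The ethoxy group and the phenoxy group are each bound through their oxygen to the benzene ring, at the carbon para to the one that bears C9. On the left-hand side this places the group across the benzene ring from C9, on none of the atoms whose bonds change and next to none of them. On the right-hand side it has the same place on the nitrile sulfide.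

One definition serves both members: right-hand side less left-hand side, taken between the separate, relaxed molecules of the two sides; the four numbers rest on the structures optimised at B3LYP-D3(BJ)/def2-SVP; neither the kind of energy nor the medium changes: each number is an electronic reaction energy in the gas phase; two reaction energies within 1.0 kcal/mol of each other are too close to call; otherwise the more negative one is named as the lower. The reaction energies at M06-2X/def2-TZVP are 16.1 kcal/mol (the ethoxy member) and 17.3 kcal/mol (the phenoxy member); the two differ by 1.2 kcal/mol, with the ethoxy member the lower. At ωB97M-V/def2-TZVP the ethoxy member shows a reaction energy of 20.6 kcal/mol, the phenoxy member one of 21.8 kcal/mol; the difference comes to 1.2 kcal/mol, and the lower value belongs to the ethoxy member. Subtracting the ethoxy member's reaction energy from the phenoxy member's gives the energy of a formal exchange: the phenoxy member's reaction forwards, the ethoxy member's backwards. The step from M06-2X/def2-TZVP to ωB97M-V/def2-TZVP changes the reaction energy of the ethoxy member by +4.5 kcal/mol and that of the phenoxy member by +4.5 kcal/mol: the difference stays at +1.2 kcal/mol, the same to the tenth. For 189 counted pairs from 157 reactions of the class, the median sizes are 4.6 kcal/mol for the shift of a reaction energy and 0.1 kcal/mol for the change of a difference; in eight pairs out of ten the change stays at 0.2 kcal/mol or less; 49 pairs can be ranked at M06-2X/def2-TZVP, and at ωB97M-V/def2-TZVP the ranking is unchanged in 48, reversed in none and lost, as too close, in 1; this pair is one of the pairs counted for the class. Looking ahead to the next pair of this class, estimate the difference at ωB97M-V/def2-TZVP by the one at M06-2X/def2-TZVP; eight times out of ten the two lie within 0.2 kcal/mol; in 48 of the 49 ranked pairs the lower member stays the same; one reaction energy alone shifts by 4.6 kcal/mol in the median, at least double the 0.1 kcal/mol of a difference; agreement between the two settings is counted; the accuracy of either level is a separate matter. In this pair the difference is the same to the tenth at both settings, within the rule's 0.2 kcal/mol; at M06-2X/def2-TZVP as at ωB97M-V/def2-TZVP, the lower reaction energy belongs to the ethoxy member.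

How often such an estimate holds was counted on some computed cases of the class; for further cases it may hold less often.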